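`C[c:3]1[c:6](N)[n:8]o[c:1]1N`

One bond has to be made: C1-N8 forms, across the five-membered ring of `C[c:3]1[c:6](N)[n:8]o[c:1]1N`. No bond is broken outright. C1 is the ring carbon that carries an amino group and is joined to the ring oxygen, and N8 is the ring nitrogen on the other side of that same oxygen. Joining them gives the bicyclic product `C[C:3]1=[C:6](N)[N:8]2O[C:1]21N`.

What happens to the remaining ring bonds? As drawn, C1-C3 drops to a single bond, C6-C3 rises to a double bond, and C6-N8 drops to a single bond. C3 keeps its methyl group and C6 keeps its amino group throughout.

What does the saddle point look like? There the reacting atoms C1 and N8 form a ring of three atoms with the bridging oxygen. The saddle point and the minima on both sides of it were optimised at B3LYP-D3(BJ)/def2-SVP, and every other level enters as a single point on those geometries.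

How high is the climb at the level of the geometries? A convention comes first: unless something else is named, an energy here is an electronic energy at B3LYP-D3(BJ)/def2-SVP in the gas phase, and a barrier is counted from the minimum at the reactant end of the path. The calculation gives a barrier in electronic energy above the minimum at the reactant end of the path at B3LYP-D3(BJ)/def2-SVP in the gas phase that comes to 74.7 kcal/mol. Where does the product end lie? The calculation gives a reaction energy in electronic energy between the minima at the two ends of the path at B3LYP-D3(BJ)/def2-SVP in the gas phase that comes to 67.1 kcal/mol.

What does the dispersion term contribute? Leaving it out, the calculation gives a barrier in electronic energy above the minimum at the reactant end of the path at B3LYP/def2-SVP//B3LYP-D3(BJ)/def2-SVP in the gas phase that comes to 73.9 kcal/mol. As for the term itself, at B3LYP-D3(BJ)/def2-SVP, in electronic energy, the D3(BJ) dispersion term moves the barrier, counted from the minimum at the reactant end of the path, by 0.8 kcal/mol, which counts as about the same.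

How does the number move at the next level? The calculation gives a barrier in electronic energy above the minimum at the reactant end of the path at M06-2X/def2-TZVP//B3LYP-D3(BJ)/def2-SVP in the gas phase that comes to 73.3 kcal/mol. As for the shift, set against B3LYP-D3(BJ)/def2-SVP, M06-2X/def2-TZVP//B3LYP-D3(BJ)/def2-SVP lowers the barrier, counted from the minimum at the reactant end of the path, by 1.4 kcal/mol, both in electronic energy in the gas phase. For the product end it gives a reaction energy in electronic energy between the minima at the two ends of the path at M06-2X/def2-TZVP//B3LYP-D3(BJ)/def2-SVP in the gas phase that comes to 63.9 kcal/mol.

And at the remaining level? The calculation gives a barrier in electronic energy above the minimum at the reactant end of the path at ωB97M-V/def2-TZVP//B3LYP-D3(BJ)/def2-SVP in the gas phase that comes to 72.2 kcal/mol. For the product end it gives a reaction energy in electronic energy between the minima at the two ends of the path at ωB97M-V/def2-TZVP//B3LYP-D3(BJ)/def2-SVP in the gas phase that comes to 63.2 kcal/mol. As for the shift, set against B3LYP-D3(BJ)/def2-SVP, ωB97M-V/def2-TZVP//B3LYP-D3(BJ)/def2-SVP lowers the barrier, counted from the minimum at the reactant end of the path, by 2.5 kcal/mol, both in electronic energy in the gas phase.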